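`Fc1cc(F)cc([CH2:4][OH:6])c1.C[N:2]=[CH2:5]>>Fc1cc(F)cc([CH:4]=[O:6])c1.C[NH:2][CH3:5]`

`COC[CH2:4][OH:6].C[N:2]=[CH2:5]>>COC[CH:4]=[O:6].C[NH:2][CH3:5]`

The pair shown is made of two reactions of a single class: from left to right as drawn, an uncatalysed transfer of two hydrogens from an alcohol to an imine each time.

A single group separates the two structures: the substituent on C4, which is a 3,5-difluorophenyl ring in the 3,5-difluorophenyl member and a methoxymethyl group in the methoxymethyl member. In the 3,5-difluorophenyl member the left-hand side holds the alcohol `[OH:6][CH2:4]c1cc(F)cc(F)c1` and the imine `[CH2:5]=[N:2]C`, and the right-hand side the aldehyde `[O:6]=[CH:4]c1cc(F)cc(F)c1` and the amine `C[NH:2][CH3:5]`. In the methoxymethyl member the alcohol `COC[CH2:4][OH:6]` stands on the left-hand side, with the same imine, and the aldehyde `COC[CH:4]=[O:6]` on the right-hand side, with the same amine. In both members the right-hand side has two bonds that the left-hand side lacks, H4-C5 and H6-N2, and two bonds of the left-hand side are gone, H4-C4 and O6-H6. C4-O6 rises to a double bond, and C5-N2 drops to a single bond. The changed group sits directly on C4, one of the atoms whose bonds change, on the left-hand side and on the right-hand side alike. Its attached atom is a ring carbon in the 3,5-difluorophenyl member, with both fluorines further off on the ring, and a methylene carbon in the methoxymethyl member, with the ether oxygen one atom further along.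

Both reaction energies are defined alike: the difference between the separate, relaxed molecules of the two sides, with the left-hand side subtracted; reaction energies are ranked with their signs, the more negative being the lower, and not ranked at 1.0 kcal/mol or less apart; the four reaction energies are electronic energies, computed at B3LYP-D3(BJ)/def2-SVP; the structures of reactants and products were optimised once, in the gas phase, and both media use them. In the gas phase, -11.6 kcal/mol is computed as the reaction energy of the 3,5-difluorophenyl member, -4.8 kcal/mol as that of the methoxymethyl member: a difference of 6.8 kcal/mol, and the 3,5-difluorophenyl member lies lower. In a conductor-like polarizable continuum model of acetonitrile the 3,5-difluorophenyl member shows a reaction energy of -10.4 kcal/mol, the methoxymethyl member one of -5.6 kcal/mol: the 3,5-difluorophenyl member is lower in reaction energy by 4.8 kcal/mol. On paper, the methoxymethyl member's reaction forwards and the 3,5-difluorophenyl member's backwards add up to an exchange, whose energy is the methoxymethyl member's reaction energy less the 3,5-difluorophenyl member's. Between the gas phase and the conductor-like model of acetonitrile the shifts in reaction energy are +1.2 kcal/mol for the 3,5-difluorophenyl member, -0.8 kcal/mol for the methoxymethyl member; the difference was +6.8 kcal/mol and becomes +4.8 kcal/mol: a change of 2.0 kcal/mol. In this class, where 133 pairs of 123 reactions are counted, the median shift of a reaction energy is 0.6 kcal/mol in size, the median change of a difference 0.5 kcal/mol; eight in ten differences change by 1.0 kcal/mol or less; a lower member can be named in the gas phase in 91 pairs: in the conductor-like model of acetonitrile the same member is lower in 89, the other in none, and the call is too close in 2; that count includes this pair. If a further pair from the class is to be judged, no correction is applied: the difference in the gas phase is taken over in the conductor-like model of acetonitrile, and eight times out of ten that misses by 1.0 kcal/mol or less; the lower member stays the lower in 89 of 91 pairs that can be ranked; the 0.5 kcal/mol of a difference compares with 0.6 kcal/mol for a reaction energy on its own: larger, though not double; the accuracy of the continuum model is not what these counts test. In this pair the difference changes by 2.0 kcal/mol, outside the rule's 1.0 kcal/mol; in the gas phase as in the conductor-like model of acetonitrile, the lower reaction energy belongs to the 3,5-difluorophenyl member.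

How often such an estimate holds was counted on some computed cases of the class; for further cases it may hold less often.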